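`CO[CH:9]=[C:3]=O.CC(C)[C:4](C)=[C:7]=O>>CO[C@H:9]1[C:3](=O)[C@:4](C)(C(C)C)[C:7]1=O`

`O=[C:3]=[CH:9]C(F)(F)F.CC(C)[C:4](C)=[C:7]=O>>CC(C)[C@:4]1(C)[C:3](=O)[C@@H:9](C(F)(F)F)[C:7]1=O`

One class holds both reactions shown: taken from left to right as drawn, either one is a [2+2] cycloaddition of two ketenes to a cyclobutane-1,3-dione.

The methoxy member and the trifluoromethyl member share one partner on the left-hand side, the ketene `C[C:4](=[C:7]=O)C(C)C`, in which C4 carries a methyl group and an isopropyl group and is double-bonded to C7. The other partner on the left-hand side is also a ketene, with C9 double-bonded to C3; C9 carries one hydrogen and the group that differs. On the right-hand side of each reaction stands a single molecule with a four-membered ring. That ring runs from C9 to C3, on to C4, on to C7 and back to C9. In both members, C9-C7 forms and C3-C4 forms. C9-C3 drops to a single bond, and C4-C7 drops to a single bond. The one group that changes is the group on C9: a methoxy group in the methoxy member, a trifluoromethyl group in the trifluoromethyl member. On both sides that group stands directly on C9, one of the atoms whose bonds change; the methoxy group is attached through its oxygen, the trifluoromethyl group through its carbon.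

Which member has the lower, that is the more negative, reaction energy is said only for differences above 1.0 kcal/mol; right-hand side less left-hand side, taken between the separate, relaxed molecules of the two sides: that is either member's reaction energy; the four numbers rest on the structures optimised at B3LYP-D3(BJ)/def2-SVP; neither the kind of energy nor the medium changes: each number is an electronic reaction energy in the gas phase. At B3LYP-D3(BJ)/def2-SVP, -36.5 kcal/mol is computed as the reaction energy of the methoxy member, -30.7 kcal/mol as that of the trifluoromethyl member, so that the methoxy member lies 5.8 kcal/mol lower. At ωB97M-V/def2-TZVP the methoxy member shows a reaction energy of -37.1 kcal/mol, the trifluoromethyl member one of -28.9 kcal/mol: a difference of 8.2 kcal/mol, and the methoxy member lies lower. On paper, the trifluoromethyl member's reaction forwards and the methoxy member's backwards add up to an exchange, whose energy is the trifluoromethyl member's reaction energy less the methoxy member's. The methoxy member's reaction energy shifts by -0.6 kcal/mol between B3LYP-D3(BJ)/def2-SVP and ωB97M-V/def2-TZVP; the trifluoromethyl member's shifts by +1.8 kcal/mol; the difference between the two changes by 2.4 kcal/mol, from +5.8 kcal/mol to +8.2 kcal/mol. The count for this class covers 31 pairs built from 32 reactions: signs aside, the median is 0.6 kcal/mol for a reaction energy's shift and 0.7 kcal/mol for a difference's change, and 1.4 kcal/mol bounds the change in eight pairs out of ten; for the 25 pairs that can be ranked at B3LYP-D3(BJ)/def2-SVP, the ranking at ωB97M-V/def2-TZVP is the same in 24, reversed in none and too close to call in 1; the pairs counted for the class include this pair. Looking ahead to the next pair of this class, take the difference at ωB97M-V/def2-TZVP to be its value at B3LYP-D3(BJ)/def2-SVP: within 1.4 kcal/mol of that value eight times out of ten; the ranking is kept in 24 of 25 ranked pairs; in this class one reaction energy alone shifts no more than a difference changes: 0.6 kcal/mol against 0.7 kcal/mol in the median; whether either level is right in itself, these counts do not say. Carried over unchanged, this pair's difference would be off by 2.4 kcal/mol, outside the 1.4 kcal/mol allowed; the methoxy member stays the lower member, at B3LYP-D3(BJ)/def2-SVP and at ωB97M-V/def2-TZVP.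

How often such an estimate holds was counted on some computed cases of the class; for further cases it may hold less often.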